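`Fc1cc(F)cc([C:8]([CH:2]=[C:5]=[O:7])=[O:1])c1.[CH:10]#[CH:4]>>Fc1cc(F)cc(-[c:8]2[cH:2][c:5](=[O:7])[cH:4][cH:10][o:1]2)c1`

`CC(=O)OC[C:8](=[O:1])[CH:2]=[C:5]=[O:7].[CH:10]#[CH:4]>>CC(=O)OC[c:8]1[o:1][cH:10][cH:4][c:5](=[O:7])[cH:2]1`

One class holds both reactions shown: taken from left to right as drawn, either one is a [4+2] cycloaddition of an alpha-oxoketene with an alkyne to a 4H-pyran-4-one.

One thing separates the two drawings: the group on C8, a difluorinated phenyl ring in the 3,5-difluorophenyl member and an ester-bearing methylene chain in the acetoxymethyl member. The left-hand side of each reaction holds two molecules. One is the alpha-oxoketene, where C8 carries the carbonyl oxygen O1 and is joined to C2, and the chain runs on through C2 and C5 to O7 as a ketene. The other is the alkyne, C10 triple-bonded to C4, with one hydrogen on each carbon. The right-hand side holds one molecule, a six-membered ring with one oxygen in it.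

Two bonds form, and they are the same in both members: O1-C10 and C5-C4. The ring runs O1, C8, C2, C5, C4, C10. No link between two atoms is gone. O1-C8 drops to a single bond, C2-C5 drops to a single bond, and C8-C2 rises to a double bond. C10-C4 is a triple bond on the left and a double bond on the right.

The changed group is bonded to C8 on both sides. C8 makes no new bond, but its bonds to O1 and C2 change, and it stands next to O1, which gains the bond to C10. The fluorines of the 3,5-difluorophenyl member and the ester end of the acetoxymethyl member lie further off, beyond the ring carbon and the methylene carbon bonded directly to C8.

The four numbers rest on the structures optimised in the gas phase; a reaction energy is, for both members, the difference between the separate, relaxed molecules of the two sides, left-hand side subtracted from right-hand side; lower means further towards the negative; at 1.0 kcal/mol or less apart, two reaction energies are too close to call; the four reaction energies are electronic energies, computed at B3LYP-D3(BJ)/def2-SVP.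

Taken in the gas phase, the reaction energy is -64.4 kcal/mol in the 3,5-difluorophenyl member's case and -61.4 kcal/mol in the acetoxymethyl member's, so that the 3,5-difluorophenyl member lies 3.0 kcal/mol lower.

For the reaction energy in a conductor-like polarizable continuum model of acetonitrile the calculation returns -63.4 kcal/mol for the 3,5-difluorophenyl member and -61.0 kcal/mol for the acetoxymethyl member: the 3,5-difluorophenyl member is lower in reaction energy by 2.4 kcal/mol.

Subtracting the 3,5-difluorophenyl member's reaction energy from the acetoxymethyl member's gives the energy of a formal exchange: the acetoxymethyl member's reaction forwards, the 3,5-difluorophenyl member's backwards.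

The 3,5-difluorophenyl member's reaction energy shifts by +1.0 kcal/mol between the gas phase and the conductor-like model of acetonitrile; the acetoxymethyl member's shifts by +0.4 kcal/mol; that takes the difference from +3.0 kcal/mol to +2.4 kcal/mol: a change of 0.6 kcal/mol.

From 229 reactions of this class 333 pairs were formed and counted: the median sizes are 0.9 kcal/mol for the shift of a reaction energy and 0.4 kcal/mol for the change of a difference; in eight pairs out of ten the change stays at 1.1 kcal/mol or less; a lower member is named in the gas phase in 217 pairs; in the conductor-like model of acetonitrile that member stays lower in 196, gives way in 1, and the call is too close in 20; this pair is part of that count.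

For one more pair from the class, the difference in the gas phase serves as the estimate in the conductor-like model of acetonitrile, to within 1.1 kcal/mol eight times out of ten; of the 217 ranked pairs the ranking survives in 196; the 0.4 kcal/mol of a difference compares with 0.9 kcal/mol for a reaction energy on its own: at least double; the 1.1 kcal/mol reflects how the differences scatter, not how accurate the continuum model is.

Carried over unchanged, this pair's difference would be off by 0.6 kcal/mol, within the 1.1 kcal/mol allowed; in the gas phase as in the conductor-like model of acetonitrile, the lower reaction energy belongs to the 3,5-difluorophenyl member.

How often such an estimate holds was counted on some computed cases of the class; for further cases it may hold less often.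

On the same geometries the more reliable ωB97M-V/def2-TZVP gives gas-phase reaction energies of -57.0 kcal/mol for the 3,5-difluorophenyl member and -56.4 kcal/mol for the acetoxymethyl member. By those values the two reaction energies are too close to rank. In acetonitrile, by the same solvent shifts as above, they become -56.0 kcal/mol for the 3,5-difluorophenyl member and -56.0 kcal/mol for the acetoxymethyl member, so there the two reaction energies are too close to rank.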